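Question: for the transfer of two hydrogen atoms from `[CH3:8][OH:5]` to `[H]/[N:2]=[C:4](\C)N(C)C`, describe the course of the bond changes along the reaction path, locate the transition state, and give the barrier.

Answer. The reacting atoms form a ring of six: N2, C4, H8, C8, O5 and H5. Going round it, N2 is doubly bonded to C4 in the amidine, C4 faces H8, H8 sits on C8 of the alcohol, C8 is singly bonded to O5, O5 carries H5, and H5 faces N2. With labels, the whole change is `[OH:5][CH3:8].[H]/[N:2]=[C:4](\C)N(C)C>>[O:5]=[CH2:8].CN(C)[CH:4](C)[NH2:2]`. Four bonds to hydrogen are involved. C4-H8 forms and N2-H5 forms, two new bonds on the amidine side. C8-H8 breaks and O5-H5 breaks, both on the alcohol side. Within the ring, C8-O5 rises to a double bond, which gives `C=O`, and C4-N2 drops to a single bond, which gives `C[CH:4]([NH2:2])N(C)C`. The methyl group and the dimethylamino group on C4 stay where they are.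

Three things are open. Do the two hydrogen atoms move at once, or one after the other? Where on the path does the transition state lie? How high is it?

Two conventions are needed for what comes next. For the energies, barriers are counted from the complex of the two partners; unless something else is named they are given in electronic energy, in the gas phase, at B3LYP-D3(BJ)/def2-SVP. For the state of each bond, the bond orders are of Wiberg's kind, in the IAO basis.

The sequence of the two hydrogen atoms is the matter to settle at the start. H5 travels between the two heteroatoms, and along the path O5-H5 and N2-H5 change together. H8 travels between the two carbon atoms. Set against the hydrogen on oxygen, along the path O5-H5 changes before C8-H8. On the receiving side, along the path C4-H8 lags behind N2-H5. How many stages does this make? In the calculation, along the path the bonds change in one stage.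

Now the top of the path. What to look at there is the position of each hydrogen between its old and its new neighbour: H5 between O5 and N2, H8 between C8 and C4. The computed path shows that at 46% of the stretch of the path in which the bonds change the electronic energy at B3LYP-D3(BJ)/def2-SVP in the gas phase is 37.1 kcal/mol above the complex of the two partners, with C4-H8 at 1.46 Å (bond order 0.39), N2-H5 at 1.07 Å (0.74), C8-H8 at 1.34 Å (0.51), O5-H5 at 1.59 Å (0.16). This point is the saddle point itself, as the transition state lies at 46% of the stretch of the path in which the bonds change. On how much of the change is done there, judged by how far the bond changes have come, the transition state is late.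

The height of the climb is then a barrier in electronic energy above the complex of the two partners at B3LYP-D3(BJ)/def2-SVP in the gas phase that comes to 37.1 kcal/mol. A single-point energy on the same geometry yields a barrier in electronic energy above the complex of the two partners at ωB97M-V/def2-TZVP//B3LYP-D3(BJ)/def2-SVP in the gas phase that comes to 42.6 kcal/mol.

What remains is the product end of the path. The things to inspect there are the two new bonds on the amine product, the distances that still separate H8 from C8 and H5 from O5, and the energy at which the pair of products arrives. Close to the end of the stretch, at 98% of the stretch of the path in which the bonds change the electronic energy at B3LYP-D3(BJ)/def2-SVP in the gas phase is 25.8 kcal/mol above the complex of the two partners, with C4-H8 at 1.14 Å (bond order 0.82), N2-H5 at 1.03 Å (0.88), C8-H8 at 1.87 Å (0.08), O5-H5 at 1.97 Å (0.04).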